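The question: in the step below, which bonds change between which atoms, and what barrier does the calculation give for it? In the step `[NH:9]=[CH2:1].[H]/N=[CH:7]/[CH:2](C=C)[NH2:3]>>[H]/[N:3]=[CH:2]/C=C.[H]/N=[CH:7]/[CH2:1][NH2:9]`, the drawn structures put an amino group, an imine group and a vinyl group on or next to the reacting atoms. By its class are meant the steps of two public data sets, computed anew, that share its pattern of bonds formed, broken and changed in order between the same elements.

One reactant is methanimine, `[CH2:1]=[NH:9]`: N9 carries one hydrogen and is doubly bonded to C1, which carries two hydrogens. Beyond those hydrogens, nothing sits on C1 or N9. The other reactant is `[H]/N=[CH:7]/[CH:2]([NH2:3])C=C`. Its saturated carbon, C2, bears one hydrogen, the vinyl group, the amino nitrogen N3 and the imine carbon C7. N3 carries two hydrogens, and one of them is H3. C7 carries one hydrogen and a double bond to a nitrogen that bears one hydrogen; this imine group is drawn unchanged on both sides of the reaction.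

Two bonds form and two break. The imine carbon C7 passes from C2 to C1: C7-C2 breaks and C1-C7 forms. The hydrogen H3 passes from N3 to N9: H3-N3 breaks and N9-H3 forms. C2-N3 rises to a double bond, and C1-N9 drops to a single bond. At the saddle point, the reacting atoms C1, C7, C2, N3, H3 and N9 form a ring of six atoms.

One product is `[H]/[N:3]=[CH:2]/C=C`, with the new double bond between C2 and N3, and N3 now bearing one hydrogen. The other is `[H]/N=[CH:7]/[CH2:1][NH2:9]`, with the new bond joining C1 to C7, and N9 now an amino nitrogen bearing the former H3.

Electronic energies in the gas phase, barriers from the separated molecules; both levels on geometries from B3LYP-D3(BJ)/def2-SVP. -6.2 kcal/mol: by so much this step's barrier moves from B3LYP/def2-SVP, 51.3 kcal/mol, to B3LYP-D3(BJ)/def2-SVP, 45.1 kcal/mol. Of its class 88 steps are computed alike: for them that move has a median of -7.2 kcal/mol, and eight of ten lie between -8.4 kcal/mol and -5.7 kcal/mol: this step lies inside that span. Add the class's median to a barrier at B3LYP/def2-SVP: in eight of ten or more of these steps the sum lay within 1.5 kcal/mol of the barrier at B3LYP-D3(BJ)/def2-SVP; on a next step of the class allow for as much. For this step the sum is 44.1 kcal/mol and the barrier at B3LYP-D3(BJ)/def2-SVP 45.1 kcal/mol: 1.0 kcal/mol apart, within the allowance; taken as it is, the barrier at B3LYP/def2-SVP misses that at B3LYP-D3(BJ)/def2-SVP by 6.2 kcal/mol; this step is itself among the 88 steps counted.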